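`C[N+:1](=[CH2:5])[C-:9](C#N)[CH:7]=[O:2]>>C[N:1]1[CH2:5][O:2][CH:7]=[C:9]1C#N`

`CC(=O)OC[C:7]([C-:9](C#N)[N+:1](C)=[CH2:5])=[O:2]>>CC(=O)OC[C:7]1=[C:9](C#N)[N:1](C)[CH2:5][O:2]1`

The two reactions drawn here belong to one class: read from left to right, each is a ring closure of an acyl azomethine ylide to a 4-oxazoline.

Single change between the two structures: C7 carries a hydrogen in the hydrogen member and an acetoxymethyl group in the acetoxymethyl member, and every other atom is drawn alike. That group is a methylene carbon on C7 whose oxygen carries an acetyl unit, an ester end drawn the same on both sides of the arrow. Each reactant is an open chain around C9. N1 bears a methyl group, a positive charge and a double bond to the methylene carbon C5. C9 bears the negative charge, a cyano group and the bond to the carbonyl carbon C7, with O2 as the carbonyl oxygen. In the hydrogen member the acyl unit is a formyl group. In both reactions C5-O2 forms, and the drawing has no bond that breaks. N1-C5 drops to a single bond, C7-O2 drops to a single bond, and C9-C7 rises to a double bond. C7 keeps the same three neighbours on both sides, and the changed group on it stands next to O2, an end of the new bond. The products are neutral five-membered rings of one nitrogen, one oxygen and three carbons, with a methyl group on the nitrogen and a ring double bond whose two carbons bear the cyano group and the changed group.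

At 1.0 kcal/mol or less a gap counts as too close to call; the numbers compared are barriers at B3LYP-D3(BJ)/def2-SVP in the gas phase; each structure is optimised at B3LYP-D3(BJ)/def2-SVP, and the harmonic frequencies are computed on it at the same level; either member's barrier starts from the reactant at its lowest located minimum; 298.15 K and 1 atm, ideal gas, are the conditions of the free energies.

For the hydrogen member the barrier in electronic energy is 11.1 kcal/mol, for the acetoxymethyl member it is 7.6 kcal/mol: the acetoxymethyl member has the lower barrier, by 3.5 kcal/mol.

In free energy the barrier is 11.5 kcal/mol for the hydrogen member and 8.4 kcal/mol for the acetoxymethyl member; the gap is 3.1 kcal/mol, and the lower barrier is the acetoxymethyl member's.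

Going from electronic energy to free energy, the barrier of the hydrogen member moves by +0.4 kcal/mol, that of the acetoxymethyl member by +0.8 kcal/mol; with its sign, as the acetoxymethyl member's barrier less the hydrogen member's, the gap reads -3.5 kcal/mol and then -3.1 kcal/mol: a move of 0.4 kcal/mol.

Among 30 counted pairs that 33 reactions of the class form, a single barrier moves by a median of 0.4 kcal/mol, the gap of a pair by a median of 0.3 kcal/mol, signs left aside; eight of ten gaps stay within 0.4 kcal/mol; the order that is called in electronic energy, in 16 pairs, stands in free energy in 16, is turned round in none and is too close to call in none; the class's count takes in this pair too.

When a further pair of the class is taken up, what the gap is in electronic energy serves as the estimate in free energy, and eight of ten stay within 0.4 kcal/mol of that; a single barrier moves further, though by less than twice as much: 0.4 kcal/mol in the median against 0.3 kcal/mol; these numbers leave aside how near the harmonic treatment comes to the truth.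

The gap of this pair moves by 0.4 kcal/mol, which lies within the 0.4 kcal/mol that covers eight cases of ten; the pair's order holds: the acetoxymethyl member has the lower barrier in electronic energy and in free energy.

How often such an estimate holds was counted on some computed cases of the class; for further cases it may hold less often.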